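`C[N+:7](=[CH2:6])[N-:4]C(=O)C(F)(F)F.CO[C:1](C)=[CH2:2]>>CO[C@:1]1(C)[CH2:6][N:7](C)[N:4](C(=O)C(F)(F)F)[CH2:2]1`

`C[N+:7](=[CH2:6])[N-:4]C(=O)C(F)(F)F.CC[C:1](C)=[CH2:2]>>CC[C@:1]1(C)[CH2:6][N:7](C)[N:4](C(=O)C(F)(F)F)[CH2:2]1`

Taken from left to right as drawn, each of the two reactions is a 1,3-dipolar cycloaddition of an azomethine imine to an alkene.

The methoxy member, drawn first, and the ethyl member, drawn second, share one left-hand partner, the azomethine imine: a chain of C6, N7 and N4 in which the methylene carbon C6 is doubly bonded to N7, N7 carries a methyl group and a positive formal charge, and N4 carries a negative formal charge and a trifluoroacetyl group. The other left-hand partner in both members is an alkene with a terminal methylene carbon, C2, doubly bonded to C1, and with a methyl group on C1. The right-hand side of each reaction is one molecule, a five-membered ring of C1, C6, N7, N4 and C2 with no formal charges. Two bonds are new in that ring: C6-C1 forms and N4-C2 forms. Gone from the left-hand side are two double bonds: C6-N7 drops to a single bond, and C1-C2 drops to a single bond. The one group that is changed is the second substituent on C1: a methoxy group, attached through its oxygen, in the methoxy member, and an ethyl group, attached through its methylene carbon, in the ethyl member. On the left-hand side this group stands on the alkene carbon C1. On the right-hand side it stands on that same atom, now the ring carbon bonded to both C6 and C2, and thus directly on an atom whose bonds change.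

Lower means more negative or less positive, and a lower member is named only where the two differ by more than 1.0 kcal/mol; one definition serves both members: right-hand side less left-hand side, taken between the separate, relaxed molecules of the two sides; the level B3LYP-D3(BJ)/def2-SVP and the gas phase are common to the four reaction energies; the four numbers rest on the structures optimised at B3LYP-D3(BJ)/def2-SVP, on which the harmonic frequencies are computed at the same level; the zero-point-corrected energy of a molecule is its electronic energy together with what its harmonic vibrations hold at absolute zero.

In electronic energy the methoxy member shows a reaction energy of -38.2 kcal/mol, the ethyl member one of -42.4 kcal/mol: a difference of 4.2 kcal/mol, and the ethyl member lies lower.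

The reaction energies in the zero-point-corrected energy are -34.1 kcal/mol (the methoxy member) and -37.8 kcal/mol (the ethyl member): a difference of 3.7 kcal/mol, and the ethyl member lies lower.

On paper, the ethyl member's reaction forwards and the methoxy member's backwards add up to an exchange, whose energy is the ethyl member's reaction energy less the methoxy member's.

As the kind of energy changes, the methoxy member's reaction energy shifts by +4.1 kcal/mol, the ethyl member's by +4.6 kcal/mol; that takes the difference from -4.2 kcal/mol to -3.7 kcal/mol: a change of 0.5 kcal/mol.

From 303 reactions of this class 288 pairs were formed and counted: the median shift of a reaction energy is 4.9 kcal/mol in size, the median change of a difference 0.2 kcal/mol; eight in ten differences change by 0.5 kcal/mol or less; ranking is possible in electronic energy for 200 pairs: in the zero-point-corrected energy the ranking comes out the same in 184, opposite in none, too close to call in 16; this pair is one of the pairs counted for the class.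

Given a further pair from this class, take the difference as it stands in electronic energy and use that value in the zero-point-corrected energy: eight pairs out of ten stay within 0.5 kcal/mol; the ranking is kept in 184 of 200 ranked pairs; one reaction energy alone shifts by 4.9 kcal/mol in the median, at least double the 0.2 kcal/mol of a difference; the accuracy of the harmonic treatment is not what these counts test.

This pair: a change of 0.5 kcal/mol in the difference, within the 0.5 kcal/mol that covers eight pairs in ten; the ethyl member stays the lower member, in electronic energy and in the zero-point-corrected energy.

How often such an estimate holds was counted on some computed cases of the class; for further cases it may hold less often.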